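`CS[C:10]1=[C:5](C)[C@:6]2(F)[C:4](=O)[O:2][C@H:11]1[CH:9]=[CH:8]2>>O=[C:4]=[O:2].CS[c:10]1[cH:11][cH:9][cH:8][c:6](F)[c:5]1C`

`CS[C:10]1=[C:5](C)[C@@:6]2(C(F)(F)F)[C:4](=O)[O:2][C@@H:11]1[CH:9]=[CH:8]2>>O=[C:4]=[O:2].CS[c:10]1[cH:11][cH:9][cH:8][c:6](C(F)(F)F)[c:5]1C`

The pair shown is made of two reactions of a single class: from left to right as drawn, a retro-Diels-Alder loss of carbon dioxide from the bicyclic adduct of a 2-pyrone and an alkyne each time.

Both reactions have one bicyclic molecule on the left-hand side and two molecules on the right-hand side, one of them carbon dioxide. The left-hand skeleton is the same in the fluoro member and the trifluoromethyl member: a six-membered carbon ring of C5, C6, C8, C9, C11 and C10, with double bonds C5-C10 and C8-C9, spanned between the bridgehead atoms C6 and C11 by a two-atom bridge of the carbonyl carbon C4 and the ring oxygen O2. C5 carries a methyl group and C10 a methylsulfanyl group. On the right-hand side, the second molecule is a benzene ring made of those six carbon atoms, and carbon dioxide holds C4, O2 and the carbonyl oxygen.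

Two bonds break, C6-C4 and C11-O2, and O2-C4 rises to a double bond. C6-C8, C6-C5, C9-C11 and C11-C10, drawn single on the left-hand side, gain double-bond character as bonds of the benzene ring. C8-C9 and C5-C10, drawn double on the left-hand side, are bonds of that ring on the right-hand side.

The one group that is changed sits on C6, an atom whose bonds change: a fluorine atom in the fluoro member, and a trifluoromethyl group, bound through its carbon, in the trifluoromethyl member. On the left-hand side the group shares C6 with C4, C5 and C8. On the right-hand side it stands on a ring carbon bonded to C5 and C8.

A difference of 1.0 kcal/mol or less is too close to call; above that, the lower reaction energy is the more negative or less positive one; neither the kind of energy nor the level changes: each number is an electronic reaction energy at B3LYP-D3(BJ)/def2-SVP; for both members the reaction energy is taken between the separate, relaxed molecules of the two sides, right-hand side less left-hand side; the four numbers rest on the structures optimised in the gas phase.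

Taken in the gas phase, the reaction energy is -48.4 kcal/mol in the fluoro member's case and -46.0 kcal/mol in the trifluoromethyl member's; the difference comes to 2.4 kcal/mol, and the lower value belongs to the fluoro member.

The reaction energies in a conductor-like polarizable continuum model of acetonitrile are -45.7 kcal/mol (the fluoro member) and -44.0 kcal/mol (the trifluoromethyl member); the fluoro member's reaction energy is the lower of the two, by 1.7 kcal/mol.

The difference, the trifluoromethyl member's reaction energy less the fluoro member's, is itself a reaction energy: that of a formal exchange, the trifluoromethyl member's reaction run forwards and the fluoro member's run backwards.

From the gas phase to the conductor-like model of acetonitrile, +2.7 kcal/mol is the shift of the fluoro member's reaction energy and +2.0 kcal/mol that of the trifluoromethyl member's; the difference between the two changes by 0.7 kcal/mol, from +2.4 kcal/mol to +1.7 kcal/mol.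

Within the class (326 counted pairs from 245 reactions), a pair's difference changes by a median of 0.3 kcal/mol, against 3.1 kcal/mol for a reaction energy alone, both as sizes; in eight pairs out of ten the change is 0.5 kcal/mol or less; ranking is possible in the gas phase for 247 pairs: in the conductor-like model of acetonitrile the ranking comes out the same in 234, opposite in none, too close to call in 13; that count includes this pair.

For one more pair from the class, no correction is applied: the difference in the gas phase is taken over in the conductor-like model of acetonitrile, and eight times out of ten that misses by 0.5 kcal/mol or less; the lower member stays the lower in 234 of 247 pairs that can be ranked; single reaction energies are shifted at least twice as much, 3.1 kcal/mol against 0.3 kcal/mol in the median; what is measured is the change of medium, not the error of the continuum model.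

Carried over unchanged, this pair's difference would be off by 0.7 kcal/mol, outside the 0.5 kcal/mol allowed; and the fluoro member keeps the lower reaction energy from the gas phase to the conductor-like model of acetonitrile.

How often such an estimate holds was counted on some computed cases of the class; for further cases it may hold less often.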